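`COC[N+:3]([BH-:7](C)C)=[C:2](C)C`

What does exchanging a methoxymethyl group for a 3-furyl group on N3 do to a hydrogen shift from boron to carbon? The methoxymethyl member is drawn as `COC[N+:3]([BH-:7](C)C)=[C:2](C)C>>COC[N:3]([B:7](C)C)[CH:2](C)C`, the 3-furyl member as `C[BH-:7](C)[N+:3](c1ccoc1)=[C:2](C)C>>C[B:7](C)[N:3](c1ccoc1)[CH:2](C)C`. In each reactant N3 carries a formal positive charge and a double bond to C2, B7 carries a formal negative charge, two methyl groups and H7, and C2 carries two methyl groups. H7 moves from B7 to C2: B7-H7 breaks, H7-C2 forms, and C2-N3 drops to a single bond. The methoxymethyl group is an open chain joined through its methylene carbon. The 3-furyl group brings a five-membered ring with one oxygen, joined through a ring carbon. Either group sits on N3. That atom is bonded to both C2 and B7, the two atoms between which H7 passes, and the change stands next to both ends of the shift.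

Two questions are open. Does the barrier of the shift change from one group to the other? And what happens at the transition state?

For the energies, energies are given in electronic energy at ωB97M-V/def2-TZVP//B3LYP-D3(BJ)/def2-SVP in the gas phase, unless something else is named, and a barrier is counted from the reactant at its lowest located minimum. In the calculation, from the methoxymethyl member to the 3-furyl member the barrier in electronic energy above the reactant at its lowest located minimum at ωB97M-V/def2-TZVP//B3LYP-D3(BJ)/def2-SVP in the gas phase goes up by 1.6 kcal/mol, from 23.8 kcal/mol to 25.4 kcal/mol.

Now the transition states. Charges are IAO charges and bond orders are Wiberg bond orders in the IAO basis, at B3LYP-D3(BJ)/def2-SVP. On position along the path, the transition state is early in both members. B7 stands beside N3, and the next question concerns B7-H7: how far has that bond come toward breaking? C2 stands beside N3 as well, and the same question goes to H7-C2: how far has the new bond come? What charges sit on B7 and H7, and how evenly do the two bonds change? The two members are about the same in the mean share of their change in bond order that the two forming and breaking bonds have made, the charge on B7, the charge on H7 and the synchronicity, all at the transition state.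

The atom receiving H7 can also be set beside its counterpart in the other member. The calculation has C2 with a charge of 0.32 e at the transition state of the methoxymethyl member, and next to it C2 with a charge of 0.30 e at the transition state of the 3-furyl member.

The step ends at `COC[N:3]([B:7](C)C)[CH:2](C)C` and `C[B:7](C)[N:3](c1ccoc1)[CH:2](C)C`, each with a neutral three-coordinate boron on N3 and with the former H7 on C2. Where do the two members end in energy? The reaction energy in electronic energy between the reactant and the product, each at its lowest located minimum at ωB97M-V/def2-TZVP//B3LYP-D3(BJ)/def2-SVP in the gas phase for the methoxymethyl member, -32.1 kcal/mol, and that for the 3-furyl member, -32.8 kcal/mol, are about the same.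

For the barrier there is another comparison, taken from the energies of the optimised geometries themselves, and the barrier in electronic energy above the reactant at its lowest located minimum at B3LYP-D3(BJ)/def2-SVP in the gas phase for the methoxymethyl member, 23.9 kcal/mol, and that for the 3-furyl member, 24.2 kcal/mol, are about the same.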